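How high is the barrier on each of the four paths open to `CCC1=CC=CC1` and `COC(=O)CC=O`, and what goes along with it?

In the diene `CC[C:4]1=[CH:2][CH:7]=[CH:6]C1` the ethyl group sits on C4, one end of the diene chain C4, C2, C7, C6. The other end, C6, carries a hydrogen, and a methylene group links C6 back to C4 in the five-membered ring. In the aldehyde `COC(=O)C[CH:5]=[O:1]` the carbonyl carbon C5 carries a hydrogen and a side chain, a methylene group bearing the methyl ester, and O1 is the carbonyl oxygen.

C5 and O1 add across the two ends of the diene, and two bonds form. The ortho paths form C4-C5 and C6-O1, as drawn for the exo ortho path: `CC[C:4]1=[CH:2][CH:7]=[CH:6]C1.COC(=O)C[CH:5]=[O:1]>>CC[C@:4]12C[C@H:6]([CH:7]=[CH:2]1)[O:1][C@H:5]2CC(=O)OC`. The meta paths form C6-C5 and C4-O1, as drawn for the endo meta path: `CC[C:4]1=[CH:2][CH:7]=[CH:6]C1.COC(=O)C[CH:5]=[O:1]>>CC[C@@:4]12C[C@@H:6]([CH:7]=[CH:2]1)[C@@H:5](CC(=O)OC)[O:1]2`. On all four paths C5-O1 drops to a single bond, C4-C2 and C7-C6 drop to single bonds, and C2-C7 rises to a double bond. At the transition state the reacting atoms form a ring of six atoms. The products are `CC[C@@:4]12[CH:2]=[CH:7][C@@H:6](C1)[O:1][C@H:5]2CC(=O)OC` for exo ortho, `CC[C@:4]12[CH:2]=[CH:7][C@H:6](C1)[C@@H:5](CC(=O)OC)[O:1]2` for endo meta, `CC[C@@:4]12[CH:2]=[CH:7][C@@H:6](C1)[O:1][C@@H:5]2CC(=O)OC` for endo ortho and `CC[C@@:4]12[CH:2]=[CH:7][C@@H:6](C1)[C@@H:5](CC(=O)OC)[O:1]2` for exo meta. In each of them the methylene group of the diene ring is a one-atom bridge between C4 and C6.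

The forecaster reasoned that the ethyl group on C4 would act as a donor and enlarge the orbital coefficient at C6. The forecaster argued that C5 would be the electron-poor end of the carbonyl, and it expected that the best orbital match would pair C5 with C6. The ortho paths should suffer on both counts, with C4 and its ethyl group forced to bond to C5 and its side chain. Within each pair the forecaster expected that the endo form would have the lower barrier, with the ester side chain gaining contact with the diene framework. The exo ortho path would be the worst of all, with side chain and ethyl group pushed into the same region. The barriers should therefore rise in the order endo meta, exo meta, endo ortho, exo ortho.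

What follows is electronic energy at ωB97M-V/def2-TZVP on geometries from B3LYP-D3(BJ)/def2-SVP in the gas phase, with each barrier counted from the separated molecules, wherever nothing else is named. The blind forecast that the barriers would rise in the order the endo meta path, the exo meta path, the endo ortho path and the exo ortho path holds as far as the calculation tells them apart: in rising order of the barrier in electronic energy above the separated molecules at ωB97M-V/def2-TZVP//B3LYP-D3(BJ)/def2-SVP in the gas phase: the endo meta path, 14.5 kcal/mol; the exo meta path, 16.8 kcal/mol, and the endo ortho path, 17.1 kcal/mol, about the same; the exo ortho path, 20.6 kcal/mol.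

Start with the two meta forms. The endo meta path is favoured over the exo meta path, of the paths computed, and the barrier in electronic energy above the separated molecules at ωB97M-V/def2-TZVP//B3LYP-D3(BJ)/def2-SVP in the gas phase of the exo meta path lies 2.3 kcal/mol above that of the endo meta path. Measured from the same path, the ortho forms give two gaps of their own. The barrier in electronic energy above the separated molecules at ωB97M-V/def2-TZVP//B3LYP-D3(BJ)/def2-SVP in the gas phase of the endo ortho path lies 2.6 kcal/mol above that of the endo meta path. The barrier in electronic energy above the separated molecules at ωB97M-V/def2-TZVP//B3LYP-D3(BJ)/def2-SVP in the gas phase of the exo ortho path lies 6.1 kcal/mol above that of the endo meta path.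

What do the transition states look like? Charges are IAO charges and bond orders are Wiberg bond orders in the IAO basis, at B3LYP-D3(BJ)/def2-SVP. The transition state is central in all four paths. Now the two bonds that form, path by path. C4-C5 has covered 52% of the way to its product bond order at the transition state of the exo ortho path, and C6-O1 has covered 41% of the way to its product bond order. C6-C5 has covered 55% of the way to its product bond order at the transition state of the endo meta path, and C4-O1 has covered 34% of the way to its product bond order. At the transition state of the endo meta path, C4-O1 is less advanced than C6-C5. C4-C5 has covered 54% of the way to its product bond order at the transition state of the endo ortho path, and C6-O1 has covered 40% of the way to its product bond order. C6-C5 has covered 55% of the way to its product bond order at the transition state of the exo meta path, and C4-O1 has covered 32% of the way to its product bond order. C6-C5 is further along than C4-O1 at the transition state of the exo meta path.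

Next come the charges on the atoms at the two ends of the diene and on the carbonyl oxygen. The first set comes to 0.00 e on C4 at the transition state of the exo ortho path, 0.02 e on C6 and -0.47 e on O1. The second set stands at -0.15 e on C6 at the transition state of the endo meta path, 0.16 e on C4 and -0.49 e on O1. The third has 0.01 e on C4 at the transition state of the endo ortho path, 0.02 e on C6 and -0.46 e on O1. The fourth has -0.15 e on C6 at the transition state of the exo meta path, 0.16 e on C4 and -0.50 e on O1.

Last, the four products against the starting molecules: in rising order of the reaction energy in electronic energy between the separate, relaxed molecules of the two sides at ωB97M-V/def2-TZVP//B3LYP-D3(BJ)/def2-SVP in the gas phase: the endo meta path, -16.5 kcal/mol, and the exo meta path, -16.1 kcal/mol, about the same; the endo ortho path, -13.8 kcal/mol, and the exo ortho path, -13.5 kcal/mol, about the same. Does the reaction energy go along with the barrier here?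

Among the four paths, in every pair that differs in both, the lower barrier in electronic energy above the separated molecules at ωB97M-V/def2-TZVP//B3LYP-D3(BJ)/def2-SVP in the gas phase goes with the lower reaction energy between the separate, relaxed molecules of the two sides; in two further pairs the barrier differs though the reaction energy does not.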